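I begin with the ring of five atoms in which the bonds change, and I read it off the reaction as drawn: `C[N-:6][N+:1]#[C:3]c1ccccc1.C[C:5]#[C:2]CO>>C[n:6]1[n:1][c:3](-c2ccccc2)[c:2](CO)[c:5]1C`. The ring runs N6, N1, C3, C2, C5 and back to N6. The step drawn here, read from left to right, is a 1,3-dipolar cycloaddition of a nitrile imine to an alkyne. I place the groups now. N6 carries a methyl group and the negative charge. N1 carries the positive charge and is triple-bonded to C3, and C3 holds the phenyl ring. In the alkyne, C5 bears a methyl group and C2 bears the hydroxymethyl group. Two bonds form, C3-C2 and N6-C5. That settles the structures.

Now the open questions. How high is the barrier of this one saddle point? Does the number move when I change the kind of energy? Does it move when I change the level, or the medium?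

I fix my convention before any number. Unless something else is named, barriers are counted from the complex of the two partners and given in electronic energy, in the gas phase, at ωB97M-V/def2-TZVP//B3LYP-D3(BJ)/def2-SVP. On that footing the calculation arrives at a barrier that comes to 11.5 kcal/mol above the complex of the two partners, in electronic energy at ωB97M-V/def2-TZVP//B3LYP-D3(BJ)/def2-SVP in the gas phase.

I go through the kinds of energy one at a time. Zero-point energy is my next stop, and there I have a barrier that comes to 11.8 kcal/mol above the complex of the two partners, in electronic energy with zero-point energy at ωB97M-V/def2-TZVP//B3LYP-D3(BJ)/def2-SVP in the gas phase. Enthalpy brings a barrier that comes to 10.7 kcal/mol above the complex of the two partners, in enthalpy at ωB97M-V/def2-TZVP//B3LYP-D3(BJ)/def2-SVP in the gas phase. I move on to harmonic free energy and write down a barrier that comes to 15.2 kcal/mol above the complex of the two partners, in free energy (harmonic, 1 atm) at ωB97M-V/def2-TZVP//B3LYP-D3(BJ)/def2-SVP in the gas phase.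

In the treatment after Grimme, each vibration's entropy lies between that of a harmonic oscillator and that of a free rotor, the softer the vibration the closer to the rotor, while zero-point energy and enthalpy stay harmonic. With that treatment I note a barrier that comes to 13.6 kcal/mol above the complex of the two partners, in free energy (low modes after Grimme, 1 atm) at ωB97M-V/def2-TZVP//B3LYP-D3(BJ)/def2-SVP in the gas phase.

I change the standard state next. The harmonic treatment now yields a barrier that comes to 15.2 kcal/mol above the complex of the two partners, in free energy (harmonic, 1 M) at ωB97M-V/def2-TZVP//B3LYP-D3(BJ)/def2-SVP in the gas phase. The treatment of low modes now yields a barrier that comes to 13.6 kcal/mol above the complex of the two partners, in free energy (low modes after Grimme, 1 M) at ωB97M-V/def2-TZVP//B3LYP-D3(BJ)/def2-SVP in the gas phase.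

I also check the same step at the level of the geometry itself. There, at B3LYP-D3(BJ)/def2-SVP in the gas phase, free energy (harmonic, 1 atm) in place of electronic energy raises the barrier, counted from the complex of the two partners, by 3.7 kcal/mol. The low modes get the same check: at B3LYP-D3(BJ)/def2-SVP in the gas phase, free energy (low modes after Grimme, 1 atm) in place of electronic energy raises the barrier, counted from the complex of the two partners, by 2.1 kcal/mol.

Next I keep the geometries and change the level. One set of structures, the saddle point and the minima on both sides as optimised at B3LYP-D3(BJ)/def2-SVP, gives a barrier in electronic energy above the complex of the two partners in the gas phase of 9.8 kcal/mol at B3LYP-D3(BJ)/def2-SVP, 11.3 kcal/mol at B3LYP/6-31G(d), 12.3 kcal/mol at ωB97X-D/6-311+G(d,p) and 11.5 kcal/mol at ωB97M-V/def2-TZVP. I set two of these against the level of the geometry, one at a time. Set against B3LYP-D3(BJ)/def2-SVP, B3LYP/6-31G(d)//B3LYP-D3(BJ)/def2-SVP raises the barrier, counted from the complex of the two partners, by 1.5 kcal/mol; both barriers are in electronic energy in the gas phase. Next, set against B3LYP-D3(BJ)/def2-SVP, ωB97X-D/6-311+G(d,p)//B3LYP-D3(BJ)/def2-SVP raises the barrier, counted from the complex of the two partners, by 2.5 kcal/mol; both barriers are in electronic energy in the gas phase.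

The medium is my last variable. The barrier, counted from the complex of the two partners, moves by 0.5 kcal/mol on the way from the gas phase into a conductor-like polarizable continuum model of acetonitrile, at B3LYP-D3(BJ)/def2-SVP, in electronic energy: the two values count as about the same. The barrier, counted from the complex of the two partners, moves by 0.7 kcal/mol on the way from the gas phase into the SMD (solvation model based on density) continuum model of acetonitrile, at B3LYP-D3(BJ)/def2-SVP, in electronic energy: the two values count as about the same. I swap the solvent and repeat both models. The barrier, counted from the complex of the two partners, moves by 0.3 kcal/mol on the way from the gas phase into a conductor-like polarizable continuum model of toluene, at B3LYP-D3(BJ)/def2-SVP, in electronic energy: the two values count as about the same. Then, the barrier, counted from the complex of the two partners, moves by 0.6 kcal/mol on the way from the gas phase into the SMD (solvation model based on density) continuum model of toluene, at B3LYP-D3(BJ)/def2-SVP, in electronic energy: the two values count as about the same.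

One question remains: where does the step lead? The path ends at the pyrazole ring of the product.

I find a reaction energy that comes to -106.8 kcal/mol between the minima at the two ends of the path, in electronic energy at B3LYP-D3(BJ)/def2-SVP in the gas phase.

I also find a reaction energy that comes to -109.7 kcal/mol between the minima at the two ends of the path, in electronic energy at ωB97M-V/def2-TZVP//B3LYP-D3(BJ)/def2-SVP in the gas phase.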